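We begin with what stays put on both sides: the alkenyl chain, the fused benzene ring and the methyl group on the ring nitrogen. Here is the step: `CCCCCCCC/C=C/[C@H]1C[C:4](=[O:6])c2ccccc2N1C.[RuH:1]<-1<-2<-3<-4<-5<-6([N](S(=O)(c7ccc(cc7)C)=O)CC[NH2:5]6)<-[cH]6[c]5([cH]1[c]4(C)[cH]3[c]62C)C>>CCCCCCCC/C=C/[C@H]1C[C@H:4]([OH:6])c2ccccc2N1C.[Ru:1]<-1<-2<-3<-4<-56([NH:5]CC[N]6S(=O)(c6ccc(cc6)C)=O)<-[cH]6[c]5([cH]4[c]3([cH]2[c]61C)C)C`. On the metal we read hydride H1 and the amine nitrogen N5 with its H5, and the other molecule offers the ketone C4-O6. The step is the reduction of a carbonyl group by a ruthenium hydride and the amine bound beside it. At the start Ru1 bears mesitylene and a tosylated ethylenediamine. As the drawing has it, C4-H1 and O6-H5 form, and Ru1-H1 and N5-H5 break. At the start and at the end the two molecules make up one complex. The neural network potential OrbMol v2 provided the energies and coordinates. In the arrangement computed, the aromatic ring on C4 faces the ring ligand of Ru1.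

The forecaster was given the drawing, the kind of step, the method and a note on the starting form, and no number. The forecaster judged H1 strongly hydridic, because the neutral ring ligand and the anionic sulfonamide nitrogen both push electron density onto the metal. It expected a concerted, asynchronous transfer through a ring of atoms, with H1 reaching C4 first and H5 arriving at O6 only near or after the saddle point. It reasoned that a hydrogen bond from N5 to O6 already held before the step, lowering that form and adding somewhat to the barrier. The forecaster judged the carbonyl at C4 a poor acceptor, conjugated with the fused benzene ring and fed by the ortho ring nitrogen, and it expected a fairly late saddle point. It reasoned that an attraction between the two aromatic rings offset part of that cost, and that the distant alkenyl chain mattered little. It expected a mildly uphill step, as an unsaturated metal centre formed and the carbonyl conjugation was lost.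

Now we turn to the calculation. Where does the hydride sit partway through? The hydride still bridges metal and carbon at the transition state, nearer to carbon, while the proton is on the move. C4-H1 is 1.25 Å in the transition state, and Ru1-H1 measures 1.90 Å in the transition state. We hold the forecast up to these two lengths. The guess for C4-H1 at the saddle, 1.50 Å, was 0.25 Å too long, and the forecast of 1.75 Å for Ru1-H1 at the saddle point proved 0.15 Å too short. Next we take the proton. O6-H5 is 1.34 Å at the saddle, and N5-H5 reads 1.16 Å at the saddle point. We add the two bonds that stay in place. O6-C4 reads 1.32 Å in the transition state, and Ru1-N5 reads 2.09 Å at the saddle. We put the angles on the board too. The angle Ru1-H1-C4 measures 149° in the transition structure, and at the saddle point the angle N5-H5-O6 comes to 166°. No bond lengths are given for the start and the end, as too few were checked. A stop on the way, at an ion pair in which only the hydride has moved, is not ruled out by this method, and it would mean a second saddle point. OrbMol v2 approximates ωB97M-V/def2-TZVPD, and a small network taught at this level on similar steps corrected the electronic energies. Zero-point energy is missing from the electronic energies, and a hydrogen moves in this step. How much does the climb cost? Gas-phase electronic energy is meant, counted from the starting form. We read off a barrier of 20.8 kcal/mol. The barrier is counted from one arrangement and conformer of the partners, and a lower one may exist. The guess for the barrier, 11.0 kcal/mol, proved 9.8 kcal/mol too low. And where does the step finish? The step ends 7.8 kcal/mol above its start, and from there we count a barrier that comes to 13.0 kcal/mol for the way back. The guess of 5.0 kcal/mol for the end minus the start proved 2.8 kcal/mol too low.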